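`C[Si](C)(C)[C:11](=[CH:7]/[CH:10]=[CH2:1])/[CH:9]=[CH:6]\[CH3:2]`

The question is this: from the triene `C=C/C=C(\C=C/C)[Si](C)(C)C`, does a hydrogen of the methyl end travel to C7 or to C1, and how high is the barrier on each path?

With labels, the same molecule is `C[Si](C)(C)[C:11](=[CH:7]/[CH:10]=[CH2:1])/[CH:9]=[CH:6]\[CH3:2]`. The trimethylsilyl group sits on C11, the middle atom of the seven-carbon chain that runs from C1 to C2. The neighbours of C11 are C9 and C7, and each of these carries one hydrogen. C9 is doubly bonded to C6, and C6 carries the methyl carbon C2, whose hydrogen H2 is the one that moves. C7 is doubly bonded to C11 and stands right beside the silyl-bearing carbon. C1 is the methylene end of the vinyl group on C7.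

The paths share the bond that breaks: H2-C2 breaks on both, and C2-C6 rises to a double bond. On the one-five hydrogen shift to E-alkene path, H2-C7 forms. C9-C11 rises to a double bond, while C6-C9 and C11-C7 each drop to a single bond. The product is `[CH2:2]=[CH:6]/[CH:9]=[C:11](\[CH2:7]C=C)[Si](C)(C)C`, in which C7 has become a methylene group between C11 and the vinyl group. On the one-seven hydrogen shift to EZ-alkenes path, H2-C1 forms. C2-C6, C9-C11, C6-C9 and C11-C7 change as on the one-five hydrogen shift to E-alkene path. In addition, C7-C10 rises to a double bond and C10-C1 drops to a single bond. C1 becomes a methyl carbon, and the product `C=C/C=C(\C=C/C)[Si](C)(C)C` is drawn exactly as the reactant.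

The forecaster reasoned that the longer array of the one-seven shift would let the two end carbons approach without pinching the carbons between them. It thought that the one-five shift would need a tighter geometry. The forecaster argued that the one-seven shift would give back a conjugated triene. It reasoned that the one-five shift would give a less conjugated skipped system, and that this would push its transition state up. The forecaster expected that the one-seven shift would have the lower barrier, and that the gap to the other barrier could be put at a definite figure.

What follows is electronic energy at ωB97M-V/def2-TZVP on geometries from B3LYP-D3(BJ)/def2-SVP in the gas phase wherever nothing else is named, with each barrier counted from the reactant at its lowest located minimum. On the order of the two barriers, the blind forecast that the one-seven hydrogen shift to EZ-alkenes path would have the lower barrier holds: the barrier in electronic energy above the reactant at its lowest located minimum at ωB97M-V/def2-TZVP//B3LYP-D3(BJ)/def2-SVP in the gas phase on the one-seven hydrogen shift to EZ-alkenes path, 29.7 kcal/mol, is lower than that on the one-five hydrogen shift to E-alkene path, 42.0 kcal/mol. The blind forecast of 10.0 kcal/mol for the gap by which the one-seven hydrogen shift to EZ-alkenes path would lie below the other, both barriers taken in electronic energy above the reactant at its lowest located minimum at ωB97M-V/def2-TZVP//B3LYP-D3(BJ)/def2-SVP in the gas phase, came out 2.3 kcal/mol too small.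

The one-seven hydrogen shift to EZ-alkenes path is favoured over the one-five hydrogen shift to E-alkene path, of the paths computed; in numbers, the barrier in electronic energy above the reactant at its lowest located minimum at ωB97M-V/def2-TZVP//B3LYP-D3(BJ)/def2-SVP in the gas phase of the one-seven hydrogen shift to EZ-alkenes path lies 12.3 kcal/mol below that of the one-five hydrogen shift to E-alkene path.

By bond order is meant the Wiberg bond order in the IAO basis, at B3LYP-D3(BJ)/def2-SVP. Each path has one bond to H2 that forms and one that breaks, and the next thing to ask is how far these two have come at each transition state. H2-C7 has made 47% of its change in bond order at the transition state of the one-five hydrogen shift to E-alkene path, and H2-C2 and H2-C7 are about equally far along at the transition state of the one-five hydrogen shift to E-alkene path. H2-C1 has made 49% of its change in bond order at the transition state of the one-seven hydrogen shift to EZ-alkenes path, and at the transition state of the one-seven hydrogen shift to EZ-alkenes path, H2-C2 and H2-C1 are about equally far along. The transition state is central in both paths. Side by side, the two paths are about the same in the mean share of their change in bond order that the two forming and breaking bonds have made, the share of its change in bond order that H2-C2 has made and the synchronicity, all at the transition state.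

The drawn products do differ: one has a new constitution, and the other is the reactant's own. Turning to these products, the reaction energy in electronic energy between the separate, relaxed molecules of the two sides at ωB97M-V/def2-TZVP//B3LYP-D3(BJ)/def2-SVP in the gas phase on the one-seven hydrogen shift to EZ-alkenes path, 0.0 kcal/mol, is lower than that on the one-five hydrogen shift to E-alkene path, 4.9 kcal/mol. Beside the barriers given above stands a second pair, and the barrier in electronic energy above the reactant at its lowest located minimum at B3LYP-D3(BJ)/def2-SVP in the gas phase on the one-seven hydrogen shift to EZ-alkenes path, 22.0 kcal/mol, is lower than that on the one-five hydrogen shift to E-alkene path, 38.2 kcal/mol.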